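Start at the reactant end of the path, where no bond has begun to change and the molecule is still the one on the left of the drawing: `Fc1cccc([C@@H:1]([CH:3]=[CH2:5])[O:4][C:6](C(Cl)(Cl)Cl)=[NH:7])c1>>Fc1cccc(/[CH:1]=[CH:3]\[CH2:5][NH:7][C:6](C(Cl)(Cl)Cl)=[O:4])c1`. Without the labels, the starting material is `C=C[C@@H](OC(=N)C(Cl)(Cl)Cl)c1cccc(F)c1` and the product is `O=C(NC/C=C\c1cccc(F)c1)C(Cl)(Cl)Cl`. As drawn, from left to right, this step is a [3,3]-sigmatropic rearrangement of an allylic imidate to an amide (the Overman type).

Take the reactant atom by atom, as a check of the drawing. C1 is a stereocentre as drawn and carries four different things: a hydrogen, an aryl ring, the vinyl group made of C3 and C5, and O4. The aryl ring bears a fluorine meta to C1. C3 carries one hydrogen, and C5 is the methylene end of the vinyl group. O4 links C1 to C6. C6 is the imidate carbon: it carries a trichloromethyl group and is double-bonded to N7, which holds one hydrogen.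

Now read across to the product. Both ends hold the same atoms, so nothing enters or leaves, and the change is all in the connections. The new N7-C5 bond forms at the methylene end of the vinyl group. O4-C1 breaks, at the carbon that carries the aryl ring. One bond forms and one breaks, at opposite ends of the chain C1, C3, C5.

The drawn double bonds shift to match. C3-C5 drops to a single bond and C1-C3 rises to a double bond. On the other side, N7-C6 drops to a single bond and C6-O4 rises to a double bond. The product is therefore an amide: C6 keeps its trichloromethyl group and now has O4 as its carbonyl oxygen, while N7 carries C6, C5 and one hydrogen. The aryl ring stays on C1, which is now an alkene carbon and no stereocentre.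

In the calculation, the reacting atoms at the saddle point form a ring of six atoms, running C1, C3, C5, N7, C6, O4. That ring is a chair: its atoms lie roughly as in the chair form of cyclohexane, not as in its boat form.

How far a bond has come means the share that it has made of its change in Wiberg bond order between the path's two ends; energies are electronic, at B3LYP-D3(BJ)/def2-SVP, in the gas phase, counted from the minimum at the reactant end of the path. The step has a barrier of 28.7 kcal/mol and a reaction energy of -21.0 kcal/mol. At the saddle point N7-C5 measures 2.32 Å (bond order 0.23) and O4-C1 measures 2.02 Å (bond order 0.34). The 221 steps of its class, computed alike, have a median of 44% for how far the two forming and breaking bonds have come at the saddle point, and eight of ten lie between 41% and 47%; here it is 42% on the mean: this step lies at the lower edge of that span, within a point of its end. Up to a reaction energy of -20.4 kcal/mol, their median, these steps make up the more downhill half, with saddle points at a median of 43%; the other half at 46%: 3 points apart, the more downhill half the less far along, but step by step the tie is weak (a correlation of +0.46 between reaction energy and progress; under +0.50): in this class the two halves do not part clearly; this step is of the more downhill half. Beside two other classes computed alike, from the most downhill on, each with its median reaction energy and the median of how far the bonds have come at its saddle points: 47 steps of the kind an oxidation of a sulfoxide to a sulfone by a peracid: -64.1 kcal/mol, 24%; this step's own class, 221 steps: -20.4 kcal/mol, 44%; 113 steps of the kind a loss of dihydrogen from a cyclohexa-1,4-diene to an arene: -2.4 kcal/mol, 48%. Over the steps of this step's class the bond in N7-C5's place is the further along at the saddle point in 0 of every 100, the one in O4-C1's place in 94; in 6 the two are level or no call can be made; in this step O4-C1 is the further along. Within 3 points of the median of this step's class: there lie eight of ten or more of its steps, and so much a next step of the class has to allow for. With the geometries unchanged, a better level, ωB97M-V/def2-TZVP, gives this step a barrier of 36.2 kcal/mol and a reaction energy of -17.0 kcal/mol. At ωB97M-V/def2-TZVP the median reaction energy for this step's class would be about -17 kcal/mol in place of -20.4 kcal/mol. At ωB97M-V/def2-TZVP the median reaction energy for the oxidation of a sulfoxide to a sulfone by a peracid would be about -78 kcal/mol in place of -64.1 kcal/mol.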